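The nitrile oxide `CC(C)[C:8]#[N+:4][O-:5]` carries an isopropyl group on C8, and C8 is bound to N4, which holds O5; the formal positive charge stands on N4 and the formal negative charge on O5. Its partner `[CH:1]#[C:7]OCC` has an ethoxy group on the inner alkyne carbon C7, while the terminal carbon C1 keeps a single hydrogen. The change as drawn is `CC(C)[C:8]#[N+:4][O-:5].CCO[C:7]#[CH:1]>>CCO[c:7]1[o:5][n:4][c:8](C(C)C)[cH:1]1`. The step drawn here, read from left to right, is a 1,3-dipolar cycloaddition of a nitrile oxide to an alkyne. Two bonds form, C8-C1 and O5-C7. At the transition state the reacting atoms form a ring of five atoms.

From the structures one would expect the ethoxy group to donate into the alkyne. The forecaster reasoned that this donation would lower the frontier orbital gap with the dipole. It expected a barrier somewhat below that of a plain alkyne meeting an alkyl nitrile oxide. For the energy of the whole step, the forecaster reasoned that two pi bonds would be traded for two sigma bonds. It also expected the new ring of the product to add stabilisation. It assumed that leaving out zero-point and thermal corrections would make the figure more negative still.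

How high is the climb to that ring? Unless something else is named, barriers are counted from the separated molecules and given in electronic energy, in the gas phase, at ωB97M-V/def2-TZVP//B3LYP-D3(BJ)/def2-SVP. The calculation arrives at a barrier that comes to 12.8 kcal/mol in electronic energy above the separated molecules at ωB97M-V/def2-TZVP//B3LYP-D3(BJ)/def2-SVP in the gas phase. The blind forecast of 11.5 kcal/mol for the barrier in electronic energy above the separated molecules at ωB97M-V/def2-TZVP//B3LYP-D3(BJ)/def2-SVP in the gas phase lies 1.3 kcal/mol under the calculated value and counts as a hit.

The saddle point can also be viewed through other levels of theory. Keeping the structures of the saddle point and of the minima on both sides as B3LYP-D3(BJ)/def2-SVP gave them, the barrier in electronic energy above the separated molecules in the gas phase is 7.0 kcal/mol at B3LYP-D3(BJ)/def2-SVP, 10.1 kcal/mol at B3LYP-D3(BJ)/def2-TZVP, 12.9 kcal/mol at M06-2X/6-311+G(d,p), 7.7 kcal/mol at PBE0-D3(BJ)/def2-SVP and 12.8 kcal/mol at ωB97M-V/def2-TZVP. Each of these can be read against the level that produced the geometries. For the basis set alone, with B3LYP-D3(BJ)/def2-SVP as the reference, B3LYP-D3(BJ)/def2-TZVP//B3LYP-D3(BJ)/def2-SVP gives a barrier, counted from the separated molecules, that is 3.1 kcal/mol higher, in electronic energy in the gas phase. Next, with B3LYP-D3(BJ)/def2-SVP as the reference, M06-2X/6-311+G(d,p)//B3LYP-D3(BJ)/def2-SVP gives a barrier, counted from the separated molecules, that is 5.9 kcal/mol higher, in electronic energy in the gas phase. Last, with B3LYP-D3(BJ)/def2-SVP as the reference, PBE0-D3(BJ)/def2-SVP//B3LYP-D3(BJ)/def2-SVP moves the barrier, counted from the separated molecules, by no more than 0.7 kcal/mol, in electronic energy in the gas phase: the two values count as about the same.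

Where does the step lead? The path closes with a reaction energy that comes to -88.4 kcal/mol in electronic energy between the minima at the two ends of the path at ωB97M-V/def2-TZVP//B3LYP-D3(BJ)/def2-SVP in the gas phase. The geometry's own level returns a reaction energy that comes to -83.3 kcal/mol in electronic energy between the minima at the two ends of the path at B3LYP-D3(BJ)/def2-SVP in the gas phase. The full step delivers a reaction energy that comes to -94.0 kcal/mol in electronic energy between the separate, relaxed molecules of the two sides at ωB97M-V/def2-TZVP//B3LYP-D3(BJ)/def2-SVP in the gas phase. On the energy of the whole step, the blind forecast of -71.0 kcal/mol for the reaction energy in electronic energy between the separate, relaxed molecules of the two sides at ωB97M-V/def2-TZVP//B3LYP-D3(BJ)/def2-SVP in the gas phase lies 23.0 kcal/mol over the calculated value.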